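Which way round does `CCC(=[N+]=[N-])C(=O)OC` add across the triple bond of `C#Cc1ncco1`, and what sets the two transition states apart?

In `CC[C:1](C(=O)OC)=[N+:6]=[N-:5]` the diazo carbon C1 is bonded to an ethyl group and a methyl ester group. C1 is double-bonded to N6, with the terminal nitrogen N5 beyond it. In `c1coc([C:7]#[CH:2])n1` the triple bond runs between C2, which bears one hydrogen, and C7, which bears an oxazole ring through the ring carbon lying between oxygen and nitrogen.

Each of the two paths forms two bonds and closes a five-membered ring of C1, N6, N5 and the two alkyne carbons. The substituted carbon at nitrogen path is `CC[C:1](C(=O)OC)=[N+:6]=[N-:5].c1coc([C:7]#[CH:2])n1>>CC[C@:1]1(C(=O)OC)[N:6]=[N:5][C:7](c2ncco2)=[CH:2]1`: C1-C2 forms, N5-C7 forms, and the oxazole ring ends up on the ring carbon bonded to N5. The substituted carbon at carbon path is `CC[C:1](C(=O)OC)=[N+:6]=[N-:5].c1coc([C:7]#[CH:2])n1>>CC[C@@:1]1(C(=O)OC)[N:6]=[N:5][CH:2]=[C:7]1c1ncco1`: C1-C7 forms, N5-C2 forms, and the oxazole ring ends up on the ring carbon bonded to C1. On both paths C1-N6 drops to a single bond, C2-C7 drops from a triple to a double bond, and C1 becomes a ring carbon holding both the ethyl group and the ester group. In each transition state the reacting atoms form a ring of five atoms, and the carbonyl group on C1 is turned s-trans to the reacting C1-N6 double bond.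

From these structures the forecaster reasoned that C1 would be the nucleophilic end of the dipole and N5 the electrophilic end. It reasoned that the azole ring would make the alkyne modestly electron-poor, and that the acceptor orbital would sit more heavily on C2. Electronics should therefore pair C1 with C2 and N5 with C7. The forecaster argued that the ethyl and ester groups on C1 would press against the ring on C7 along the other path. A slim N5 should meet the substituted C7 with ease. The forecaster expected that the substituted carbon at nitrogen path would have the lower barrier.

What follows is electronic energy at ωB97M-V/def2-TZVP on geometries from B3LYP-D3(BJ)/def2-SVP in the gas phase, with each barrier counted from the separated molecules, wherever nothing else is named. As for the two barriers, the blind forecast that the substituted carbon at nitrogen path would have the lower barrier does not hold: the barrier in electronic energy above the separated molecules at ωB97M-V/def2-TZVP//B3LYP-D3(BJ)/def2-SVP in the gas phase on the substituted carbon at carbon path, 14.8 kcal/mol, and that on the substituted carbon at nitrogen path, 15.0 kcal/mol, are about the same. Put as a single gap, the barrier in electronic energy above the separated molecules at ωB97M-V/def2-TZVP//B3LYP-D3(BJ)/def2-SVP in the gas phase of the substituted carbon at nitrogen path and that of the substituted carbon at carbon path lie 0.2 kcal/mol apart, which counts as about the same. The substituted carbon at carbon path and the substituted carbon at nitrogen path lie too close to name a winner.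

The transition states come next. Bond orders are Wiberg bond orders in the IAO basis, at B3LYP-D3(BJ)/def2-SVP. The transition state is early in both paths.

Take the path that joins C1 to C2: C1-C2 has made 34% of its change in bond order at the transition state of the substituted carbon at nitrogen path, and N5-C7 has made 21% of its change in bond order. The other orientation joins C1 to C7: C1-C7 has made 27% of its change in bond order at the transition state of the substituted carbon at carbon path, and N5-C2 has made 31% of its change in bond order. Within that second pair, N5-C2 and C1-C7 are about equally far along at the transition state of the substituted carbon at carbon path.

Setting the two paths side by side, the mean share of their change in bond order that the two forming bonds have made at the transition state of the substituted carbon at carbon path, 29%, and that at the transition state of the substituted carbon at nitrogen path, 28%, are about the same. On the balance between the two forming bonds of each path, the synchronicity at the transition state of the substituted carbon at nitrogen path, 0.77, is smaller than that at the transition state of the substituted carbon at carbon path, 0.93.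

What of the two ring products? The reaction energy in electronic energy between the separate, relaxed molecules of the two sides at ωB97M-V/def2-TZVP//B3LYP-D3(BJ)/def2-SVP in the gas phase on the substituted carbon at carbon path, -53.1 kcal/mol, is lower than that on the substituted carbon at nitrogen path, -51.3 kcal/mol.

Then comes a second pair of barriers: the barrier in electronic energy above the separated molecules at B3LYP-D3(BJ)/def2-SVP in the gas phase on the substituted carbon at nitrogen path, 11.8 kcal/mol, is higher than that on the substituted carbon at carbon path, 10.5 kcal/mol.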